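`FC(F)c1ccc([C:4]#[N+:2][S-:7])cc1.N#C[C:5]#[C:6]C#N`

No bond has to be broken in this step, and two have to be made, C4-C5 and S7-C6: `FC(F)c1ccc([C:4]#[N+:2][S-:7])cc1.N#C[C:5]#[C:6]C#N>>N#C[c:5]1[c:4](-c2ccc(C(F)F)cc2)[n:2][s:7][c:6]1C#N`. The step drawn here, read from left to right, is a 1,3-dipolar cycloaddition of a nitrile sulfide to an alkyne. One partner, `FC(F)c1ccc([C:4]#[N+:2][S-:7])cc1`, carries the nitrile sulfide unit. C4 is bonded to an aryl ring and, by a triple bond, to N2; N2 holds the formal positive charge and is bonded to S7, which holds the formal negative charge. The aryl ring bears a difluoromethyl group para to C4. The other partner, `N#C[C:5]#[C:6]C#N`, is an alkyne: C5 and C6 are joined by a triple bond, and each of the two carbons bears a cyano group. As drawn, this partner is symmetrical, and its two triply bonded carbons differ by their labels alone. The labels fix which atoms meet: C4 goes to C5 and S7 goes to C6. The product, `N#C[c:6]1[s:7][n:2][c:4](-c2ccc(C(F)F)cc2)[c:5]1C#N`, holds a five-membered ring with one sulfur and one nitrogen, and two cyano groups and the aryl ring stand on it. In that ring C4 is bonded to N2 and C5, and S7 is bonded to N2 and C6. C4-N2 and C5-C6 are the two reacting triple bonds of the left side, and on the right side both stand in the ring.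

For the bonds along the path, the bond orders are of Wiberg's kind, in the IAO basis. For the energies, unless something else is named, an energy here is an electronic energy at B3LYP-D3(BJ)/def2-SVP in the gas phase, and a barrier is counted from the complex of the two partners. The pairs to watch are C4 with C5 and S7 with C6. At 3% of the stretch of the path in which the bonds change the electronic energy at B3LYP-D3(BJ)/def2-SVP in the gas phase is 5.4 kcal/mol above the complex of the two partners, with C4-C5 at 2.81 Å (bond order 0.04), S7-C6 at 2.79 Å (0.12).

Where does the transition state lie? The transition state comes at 32% of the stretch of the path in which the bonds change. How far have the bond changes come there? Judged by how far the bond changes have come, the transition state is early. How high is that saddle point? The calculation finds a barrier of 9.6 kcal/mol in electronic energy above the complex of the two partners at B3LYP-D3(BJ)/def2-SVP in the gas phase, and beside it stands a barrier of 9.1 kcal/mol in electronic energy above the complex of the two partners at ωB97M-V/def2-TZVP//B3LYP-D3(BJ)/def2-SVP in the gas phase.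

Do S7-C6 and C4-C5 change together or one after the other? Along the path S7-C6 and C4-C5 change together. At what point of the stretch is each new bond half changed? C4-C5 is half changed at 60% of the stretch of the path in which the bonds change, and S7-C6 is half changed at 55% of that stretch.

Turning again to C4-C5 and S7-C6, at 51% of the stretch of the path in which the bonds change the electronic energy at B3LYP-D3(BJ)/def2-SVP in the gas phase is 4.2 kcal/mol above the complex of the two partners, with C4-C5 at 2.14 Å (bond order 0.45), S7-C6 at 2.32 Å (0.54). The point at 51% of that stretch is not the path's end: its energy stands 73.1 kcal/mol above the minimum at the product end of the path. For the step as a whole the calculation gives a reaction energy of -68.9 kcal/mol in electronic energy between the minima at the two ends of the path at B3LYP-D3(BJ)/def2-SVP in the gas phase. B3LYP-D3(BJ)/def2-SVP puts this step's reaction energy too high: on the same geometries ωB97M-V/def2-TZVP gives -82.9 kcal/mol.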